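Four bonds to hydrogen have to change in `c1cc([C:9]2=[CH:2][CH2:5][CH2:13][CH:12]=[CH:8]2)ccn1.Cl[C:3]#[CH:7]>>c1cc(-[c:9]2[cH:8][cH:12][cH:13][cH:5][cH:2]2)ccn1.Cl[CH:3]=[CH2:7]`: H5-C5 and C13-H13 break, H5-C7 and H13-C3 form. The step drawn here, read from left to right, is a transfer of two hydrogens from a cyclohexadiene to an alkyne, drawn as one step.

What are you looking at on the left? The first molecule, `[CH:12]1=[CH:8][C:9](c2ccncc2)=[CH:2][CH2:5][CH2:13]1`, is a six-membered carbon ring whose double bonds are C9-C2 and C12-C8, linked through the single bond C8-C9. C5 and C13 are the two neighbouring saturated ring carbons, each with two hydrogens; H5 is one of the pair on C5, and H13 is one of the pair on C13. C9 carries a pyridine ring, bonded through the ring carbon opposite the nitrogen.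

And the partner, `[CH:7]#[C:3]Cl`? It is an alkyne of two carbons, with C7-C3 as the triple bond, chlorine on C3 and a hydrogen on C7.

Where do the two travelling hydrogens end up? You can read that from the bonds listed above: H5 from C5 goes to the carbon that bears hydrogen, and H13 from C13 goes to the carbon that bears chlorine.

What comes out? In `[cH:13]1[cH:12][cH:8][c:9](-c2ccncc2)[cH:2][cH:5]1`, the atoms C9, C2, C5, C13, C12 and C8 form a new benzene ring, with one hydrogen on C5 and one on C13. In `[CH2:7]=[CH:3]Cl`, C7-C3 is a double bond, C3 bears chlorine and the former H13, and C7 bears two hydrogens, one of them the former H5.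

Gas phase, electronic energies, barriers from the separated molecules; the geometries come from B3LYP-D3(BJ)/def2-SVP. Between B3LYP-D3(BJ)/def2-SVP and ωB97M-V/def2-TZVP this step's barrier moves by +10.9 kcal/mol: from 21.7 kcal/mol to 32.6 kcal/mol. The 46 steps of its class computed alike show +11.0 kcal/mol in the median for that change, eight of ten between +10.8 kcal/mol and +11.4 kcal/mol: this step lies inside that span. Take what B3LYP-D3(BJ)/def2-SVP gives for the barrier of a next step computed alike, add the class's median, and the result estimates the ωB97M-V/def2-TZVP barrier within an allowance of 0.4 kcal/mol: the sum lay that near in eight of ten or more of the steps counted. 10.9 kcal/mol is this step's miss with nothing added, 0.1 kcal/mol its miss with the median added (21.7 kcal/mol gives 32.7 kcal/mol, against 32.6 kcal/mol at ωB97M-V/def2-TZVP); the second is within the allowance. This step is one of the 46 steps counted.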